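`Br[C:9]#[N+:7][O-:1].C[C:3](C)=[CH:6]c1ccc(Br)cc1`

Follow this step along its path, from the structures to the barrier and the reaction energy, and say how the new bonds form.

Five atoms make up the ring in which the bonds change: C9, N7 and O1 from one partner, C3 and C6 from the other. The reaction as drawn is `Br[C:9]#[N+:7][O-:1].C[C:3](C)=[CH:6]c1ccc(Br)cc1>>C[C:3]1(C)[C:9](Br)=[N:7][O:1][C@@H:6]1c1ccc(Br)cc1`. The step drawn here, read from left to right, is a 1,3-dipolar cycloaddition of a nitrile oxide to an alkene.

Read the left side atom by atom. In `[O-:1][N+:7]#[C:9]Br`, C9 carries the bromine and is joined by a triple bond to N7, which bears the formal positive charge; N7 is joined to O1, which bears the formal negative charge. In `C[C:3](C)=[CH:6]c1ccc(Br)cc1`, C3 carries two methyl groups and is joined by a double bond to C6, which carries one hydrogen and a bromophenyl group. The aryl ring on C6 and its bromine are drawn alike on both sides.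

On the right side, `C[C:3]1(C)[C:9](Br)=[N:7][O:1][C@@H:6]1c1ccc(Br)cc1`, the five atoms form one ring: C9 is bound to C3, C3 to C6, C6 to O1, O1 to N7, and N7 to C9. The formal charges are gone, and C9 keeps its bromine. Two bonds form, C9-C3 and O1-C6. C3-C6 drops to a single bond, and C9-N7 is drawn double in the ring. C6 keeps its hydrogen and its aryl group and is drawn as a stereocentre.

The energies come next. Energies are given in electronic energy at B3LYP-D3(BJ)/def2-SVP in the gas phase and a barrier is counted from the complex of the two partners, unless something else is named. Charges are IAO charges and bond orders are Wiberg bond orders in the IAO basis.

How high is the barrier? The calculation gives a barrier of 13.7 kcal/mol above the complex of the two partners, in electronic energy at B3LYP-D3(BJ)/def2-SVP in the gas phase. Beside it stands a barrier of 17.4 kcal/mol above the complex of the two partners, in electronic energy at ωB97M-V/def2-TZVP//B3LYP-D3(BJ)/def2-SVP in the gas phase.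

Where does the transition state lie? The transition state lies at 24% of the stretch of the path in which the bonds change. How far have the forming bonds come there? The two forming bonds have made 23% of their change in bond order at the transition state, on average: by that measure (under 40% early, over 60% late) it is early; where it lies on the way, in per cent of the stretch, is another measure.

The atoms to look at now are C9 with C3, and O1 with C6. 26% of the way along the stretch of the path in which the bonds change, the electronic energy at B3LYP-D3(BJ)/def2-SVP in the gas phase lies 13.6 kcal/mol above the complex of the two partners; C9-C3 measures 2.26 Å (bond order 0.27), O1-C6 measures 2.44 Å (0.18).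

Do C9-C3 and O1-C6 change together or one after the other? Along the path C9-C3 changes before O1-C6. C9-C3 has made half of its change by 39% of the stretch of the path in which the bonds change, and O1-C6 has made half of its change by 55% of that stretch. Along the path the bonds change in one stage.

The next place to read is again C9-C3 and O1-C6. 96% of the way along the stretch of the path in which the bonds change, the electronic energy at B3LYP-D3(BJ)/def2-SVP in the gas phase lies 30.7 kcal/mol below the complex of the two partners; C9-C3 measures 1.56 Å (bond order 0.95), O1-C6 measures 1.64 Å (0.81).

At 96% of that stretch the path is not yet at its end: the energy there lies 11.3 kcal/mol above the minimum at the product end of the path. The step comes out with a reaction energy of -42.0 kcal/mol between the minima at the two ends of the path, in electronic energy at B3LYP-D3(BJ)/def2-SVP in the gas phase. B3LYP-D3(BJ)/def2-SVP puts this step's reaction energy too high: on the same geometries ωB97M-V/def2-TZVP gives -52.7 kcal/mol.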